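The amide nitrogen in `N1(C)CCC(CC1)c1cc(C(N(C[CH:5]=[CH2:6])c2[c:1]cnnc2)=O)c(OCc2ccccc2)cc1>>c1(cc(ccc1OCc1ccccc1)C1CCN(CC1)C)C(=O)N1c2cnnc[c:1]2[CH2:6][CH:5]C1` bears, besides the aroyl carbonyl, two groups: the ring with two adjacent nitrogen atoms, whose radical carbon C1 stands next to the carbon bearing that amide nitrogen, and an allyl group, whose alkene ends in the methylene carbon C6. C6-C1 forms between the radical carbon and that methylene end, C6-C5 becomes a single bond, and the unpaired electron stands on C5 in the product. The drawing shows an attack of an aryl radical on an allyl group that makes a six-membered ring.

From the structures one would expect a very reactive aryl radical and an addition that should release much energy through an early transition state. The forecaster reasoned that the two ring nitrogens would make the radical more electrophilic and keep the intrinsic barrier small. It also reasoned that the short tether with its planar amide nitrogen would make the approach of C6 to the in-plane radical orbital costly. The forecaster concluded that the barrier should exceed that of a simple intermolecular addition of an aryl radical. The forecaster inferred that an early transition state would leave the forming bond long.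

The alkene of the reactant shows C6-C5 of length 1.32 Å at the path's start. How long are the two bonds at the saddle point? The optimised structure shows C6-C1 measuring 2.32 Å at the saddle point and a C6-C5 distance of 1.34 Å in the transition structure. The guess of 2.32 Å for C6-C1 is exactly the calculated value.

What is the barrier? Gas-phase electronic energy is meant, counted from the path's first minimum. Both geometries and energies were produced by OrbMol v2 (a neural network potential). This step has a barrier that comes to 4.8 kcal/mol. The blind forecast of 8.0 kcal/mol for the barrier lies 3.2 kcal/mol over the calculated value. The barrier belongs to one starting conformer.

Where does the step end? The new ring carries C6-C1 of length 1.50 Å at the path's end and a C6-C5 distance of 1.49 Å at the path's end. The energy balance of the step is a reaction energy that comes to -39.8 kcal/mol between the two end minima. The potential stands in for ωB97M-V in def2-TZVPD.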